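Take the reaction as drawn, `CC(=O)[N-:4][N+:2](C)=[CH2:5].CCC[CH:6]=[CH2:7]>>CCC[C@H:6]1[CH2:5][N:2](C)[N:4](C(C)=O)[CH2:7]1`, and look at what sits on the reacting atoms. The step drawn here, read from left to right, is a 1,3-dipolar cycloaddition of an azomethine imine to an alkene. What does `[CH2:5]=[N+:2](C)[N-:4]C(C)=O` carry? N4 bears the formal negative charge and an acetyl group. N2, right next to it, bears the formal positive charge and a methyl group, and you see it double-bonded to C5, a methylene end. And `[CH2:7]=[CH:6]CCC`? You have a terminal double bond between C6 and C7: C6 carries a propyl chain and one hydrogen, while C7 is a methylene end. Which bonds change? C5 joins C6 and N4 joins C7, so two bonds form, C5-C6 and N4-C7. C5-N2 drops to a single bond, and C6-C7 drops to a single bond. Now turn to the product, where you find a new five-membered ring and neither formal charge. C6 has become a stereocentre bearing the propyl chain. Gas phase, electronic energies, barriers from the separated molecules; the geometries come from B3LYP-D3(BJ)/def2-SVP. Between M06-2X/def2-TZVP and ωB97M-V/def2-TZVP this step's barrier moves by -0.2 kcal/mol: from 12.8 kcal/mol to 12.6 kcal/mol. The 97 steps of its class computed alike show -0.2 kcal/mol in the median for that change, eight of ten between -0.7 kcal/mol and +0.1 kcal/mol: this step lies inside that span. A small median move, -0.2 kcal/mol: the allowance is what to mind; for a next step of this class computed alike, add the class's median to its barrier at M06-2X/def2-TZVP and allow 0.5 kcal/mol either way for the barrier at ωB97M-V/def2-TZVP: of the steps counted, eight of ten or more bear that out. If nothing is added, this step's barrier at M06-2X/def2-TZVP is 0.2 kcal/mol off the one at ωB97M-V/def2-TZVP; once the median is added the distance is 0.0 kcal/mol (the sum: 12.6 kcal/mol): within the allowance. This step belongs to the 97 steps counted.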